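The reaction is `[CH2:6]=[N+:8]=[N-:7].CO/[CH:9]=[CH:2]/C>>CO[C@@H:9]1[CH2:6][N:8]=[N:7][C@H:2]1C`. In `[CH2:6]=[N+:8]=[N-:7]` a methylene carbon, C6, is joined through the central nitrogen N8 to the terminal nitrogen N7. In `C/[CH:2]=[CH:9]/OC` the alkene carbon C9 bears a methoxy group and the alkene carbon C2 bears a methyl group, the two groups lying on opposite sides of the double bond. C6-C9 forms and N7-C2 forms, and C9-C2 and C6-N8 each drop to a single bond. The product `CO[C@@H]1CN=N[C@H]1C` holds a ring of five atoms. At the transition state the reacting atoms likewise form a ring of five atoms.

The forecaster reasoned that the dipole attacks through its carbon end and would seek an alkene poor in electrons. The oxygen lone pair was thought to push electron density into the alkene, so the forecaster judged the pairing a poor one. It reasoned that joining the dipole carbon to the oxygen-bearing carbon would be the less favourable orientation. The methyl group was expected to add a further cost to the climb. For the reaction energy, the forecaster argued that trading pi bonds for two new sigma bonds should release much energy. The forecaster thought that the lost conjugation of the enol ether would trim this release.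

A convention is needed for the energies: what follows is electronic energy at ωB97M-V/def2-TZVP on geometries from B3LYP-D3(BJ)/def2-SVP in the gas phase wherever nothing else is named, with each barrier counted from the separated molecules. For this saddle point the calculation gives a barrier in electronic energy above the separated molecules at ωB97M-V/def2-TZVP//B3LYP-D3(BJ)/def2-SVP in the gas phase that comes to 21.9 kcal/mol. On the height of the climb, the blind forecast of 24.0 kcal/mol for the barrier in electronic energy above the separated molecules at ωB97M-V/def2-TZVP//B3LYP-D3(BJ)/def2-SVP in the gas phase came out 2.1 kcal/mol too high. The blind forecast of -36.0 kcal/mol for the reaction energy in electronic energy between the separate, relaxed molecules of the two sides at ωB97M-V/def2-TZVP//B3LYP-D3(BJ)/def2-SVP in the gas phase came out 0.6 kcal/mol too high, which counts as a hit.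

The kind of energy comes next. Going from electronic energy to electronic energy with zero-point energy at B3LYP-D3(BJ)/def2-SVP in the gas phase raises the barrier, counted from the separated molecules, by 1.5 kcal/mol. With thermal terms, going from electronic energy to enthalpy at B3LYP-D3(BJ)/def2-SVP in the gas phase moves the barrier, counted from the separated molecules, by 0.6 kcal/mol, which counts as about the same. The free energy of the same saddle point appears as a barrier in free energy (harmonic, 1 atm) above the separated molecules at ωB97M-V/def2-TZVP//B3LYP-D3(BJ)/def2-SVP in the gas phase that comes to 34.6 kcal/mol. Treating the low modes differently leads to a barrier in free energy (low modes after Grimme, 1 atm) above the separated molecules at ωB97M-V/def2-TZVP//B3LYP-D3(BJ)/def2-SVP in the gas phase that comes to 34.9 kcal/mol. The standard state of a free energy for dissolved species is a fixed concentration of one mole per litre for every species, in place of a fixed gas pressure. On that state the computed value is a barrier in free energy (low modes after Grimme, 1 M) above the separated molecules at ωB97M-V/def2-TZVP//B3LYP-D3(BJ)/def2-SVP in the gas phase that comes to 33.0 kcal/mol.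

Then the level of theory: keeping the structures of the saddle point and of the minima on both sides as B3LYP-D3(BJ)/def2-SVP gave them, the barrier in electronic energy above the separated molecules in the gas phase is 18.2 kcal/mol at B3LYP-D3(BJ)/def2-SVP, 19.1 kcal/mol at M06-2X/6-31G(d), 23.2 kcal/mol at M06-2X/def2-TZVP, 17.7 kcal/mol at PBE0-D3(BJ)/def2-SVP and 21.9 kcal/mol at ωB97M-V/def2-TZVP. Against the level of the geometries, set against B3LYP-D3(BJ)/def2-SVP, M06-2X/def2-TZVP//B3LYP-D3(BJ)/def2-SVP raises the barrier, counted from the separated molecules, by 5.0 kcal/mol, both in electronic energy in the gas phase. The smaller basis with the same functional is another case: set against B3LYP-D3(BJ)/def2-SVP, M06-2X/6-31G(d)//B3LYP-D3(BJ)/def2-SVP moves the barrier, counted from the separated molecules, by 0.8 kcal/mol, which counts as about the same, both in electronic energy in the gas phase. For the remaining functional, set against B3LYP-D3(BJ)/def2-SVP, PBE0-D3(BJ)/def2-SVP//B3LYP-D3(BJ)/def2-SVP moves the barrier, counted from the separated molecules, by 0.5 kcal/mol, which counts as about the same, both in electronic energy in the gas phase. The media stand at the end. Going from the gas phase to the SMD (solvation model based on density) continuum model of acetonitrile at B3LYP-D3(BJ)/def2-SVP, in electronic energy, moves the barrier, counted from the separated molecules, by 0.4 kcal/mol, which counts as about the same. Going from the gas phase to the SMD (solvation model based on density) continuum model of toluene at B3LYP-D3(BJ)/def2-SVP, in electronic energy, moves the barrier, counted from the separated molecules, by 0.5 kcal/mol, which counts as about the same.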